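`c1ccc([CH:8]=[N+:7]=[N-:9])cc1.CS[C:2]#[C:6]C>>CS[C:2]1=[C:6](C)[N:9]=[N:7][C@@H:8]1c1ccccc1`

`CN(C)C(=O)[CH:8]=[N+:7]=[N-:9].CS[C:2]#[C:6]C>>CS[C:2]1=[C:6](C)[N:9]=[N:7][C@H:8]1C(=O)N(C)C`

Each of the two reactions drawn here, read from left to right, is a 1,3-dipolar cycloaddition of a diazo compound to an alkyne.

Same in the phenyl member and the dimethylcarbamoyl member: the alkyne, with C2-C6 as its triple bond, a methylsulfanyl group on C2 and a methyl group on C6. Same too: the diazo unit, a chain of three atoms, C8, N7 and N9, with the formal plus charge on N7 and the formal minus charge on N9. C8 carries one hydrogen in each diazo compound.

Bond changes, alike in both members: two new bonds form, C8-C2 and N9-C6. No bond breaks as drawn. C8-N7 drops to a single bond, and C2-C6 is a double bond in the product.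

The one change between the members is the group on C8: a phenyl ring in the phenyl member, and in the dimethylcarbamoyl member a carbonyl carbon bonded straight to C8 and carrying a dimethylamino nitrogen. The varied group sits directly on a reacting atom, the one that gains the bond to C2.

Each product is a ring of five atoms: C2, C6, N9, N7 and C8. N7 and N9 are doubly bonded there, and C8 is the saturated ring carbon, still holding its hydrogen and its group.

Gaps of 1.0 kcal/mol or less are left uncalled; either member's barrier starts from the separated molecules; no structure is optimised anew in the solvent model: the geometries are the gas-phase ones; all barriers here are electronic energies from one level, B3LYP-D3(BJ)/def2-SVP.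

For the phenyl member the barrier in the gas phase is 12.1 kcal/mol, for the dimethylcarbamoyl member it is 14.4 kcal/mol; between the two lies a gap of 2.3 kcal/mol, the phenyl member being the lower.

In a conductor-like polarizable continuum model of acetonitrile the calculation gives 13.6 kcal/mol for the phenyl member and 15.9 kcal/mol for the dimethylcarbamoyl member; the phenyl member's is the lower by 2.3 kcal/mol.

Between the gas phase and the conductor-like model of acetonitrile the two barriers move by +1.5 kcal/mol (the phenyl member) and +1.5 kcal/mol (the dimethylcarbamoyl member): taken as the dimethylcarbamoyl member's barrier less the phenyl member's, the gap is +2.3 kcal/mol before the change and after, the same to the tenth.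

Among 326 counted pairs that 312 reactions of the class form, the median size of a barrier's move is 1.5 kcal/mol, that of a gap's move 0.6 kcal/mol; 1.4 kcal/mol or less is the move of eight gaps in ten; of the 225 pairs whose gap is called in the gas phase, the order in the conductor-like model of acetonitrile is the same in 203, the reverse in 1 and too close to call in 21; this pair is among those counted.

If a further pair of this class is in question, take the gap in the gas phase as the estimate of the gap in the conductor-like model of acetonitrile, usually to within 1.4 kcal/mol; the barriers themselves move at least twice as far: 1.5 kcal/mol in the median against 0.6 kcal/mol; what is counted is what the change of medium does to a pair's gap, not the error of the continuum model.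

The gap of this pair moves by 0.0 kcal/mol, which lies within the 1.4 kcal/mol that covers eight cases of ten; the order of the two holds, with the phenyl member the lower in the gas phase as in the conductor-like model of acetonitrile.

How often such an estimate holds was counted on some computed cases of the class; for further cases it may hold less often.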